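Which bonds have to be made, and which broken? Read them off the reaction as drawn: `C[CH:1]=[C:9]=O.Fc1ccc([CH:8]=[O:5])cc1>>C[C@@H:1]1[C:9](=O)[O:5][C@H:8]1c1ccc(F)cc1`. C1-C8 forms and C9-O5 forms. No bond breaks outright: C1-C9 drops to a single bond, and C8-O5 drops to a single bond. The product is drawn with a four-membered ring. As drawn, from left to right, this step is a [2+2] cycloaddition of a ketene with a carbonyl compound to a beta-lactone.

How high is the climb from the two molecules to the saddle point? And when a colleague quotes that barrier, which kind of energy does she mean, and which level of theory? Let us fix the convention: unless something else is named, an energy here is an electronic energy at ωB97M-V/def2-TZVP on geometries from B3LYP-D3(BJ)/def2-SVP in the gas phase, and a barrier is counted from the separated molecules. On that footing the calculation gives a barrier in electronic energy above the separated molecules at ωB97M-V/def2-TZVP//B3LYP-D3(BJ)/def2-SVP in the gas phase that comes to 22.1 kcal/mol.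

Keep one thing in view: every number from here on belongs to one and the same saddle point. Now walk through the kinds of energy, one at a time. Zero-point energy is the vibrational energy that a molecule keeps even in its lowest vibrational state. Put it in and you have a barrier in electronic energy with zero-point energy above the separated molecules at ωB97M-V/def2-TZVP//B3LYP-D3(BJ)/def2-SVP in the gas phase that comes to 23.5 kcal/mol. What does that step look like as a shift? Going from electronic energy to electronic energy with zero-point energy at B3LYP-D3(BJ)/def2-SVP in the gas phase raises the barrier, counted from the separated molecules, by 1.4 kcal/mol.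

What about enthalpy? Here you find a barrier in enthalpy above the separated molecules at ωB97M-V/def2-TZVP//B3LYP-D3(BJ)/def2-SVP in the gas phase that comes to 22.9 kcal/mol. Going from electronic energy to enthalpy at B3LYP-D3(BJ)/def2-SVP in the gas phase moves the barrier, counted from the separated molecules, by 0.8 kcal/mol, which counts as about the same.

Free energy comes next, and you meet it in four forms: two treatments of the low modes, each at two standard states. Begin with the harmonic treatment, which yields a barrier in free energy (harmonic, 1 atm) above the separated molecules at ωB97M-V/def2-TZVP//B3LYP-D3(BJ)/def2-SVP in the gas phase that comes to 35.8 kcal/mol. As a shift, going from electronic energy to free energy (harmonic, 1 atm) at B3LYP-D3(BJ)/def2-SVP in the gas phase raises the barrier, counted from the separated molecules, by 13.7 kcal/mol. Change the standard state alone and you arrive at a barrier in free energy (harmonic, 1 M) above the separated molecules at ωB97M-V/def2-TZVP//B3LYP-D3(BJ)/def2-SVP in the gas phase that comes to 33.9 kcal/mol. And with the low modes handled after Grimme? The calculation now has a barrier in free energy (low modes after Grimme, 1 atm) above the separated molecules at ωB97M-V/def2-TZVP//B3LYP-D3(BJ)/def2-SVP in the gas phase that comes to 36.7 kcal/mol. Going from electronic energy to free energy (low modes after Grimme, 1 atm) at B3LYP-D3(BJ)/def2-SVP in the gas phase raises the barrier, counted from the separated molecules, by 14.6 kcal/mol. One more change of standard state brings you to a barrier in free energy (low modes after Grimme, 1 M) above the separated molecules at ωB97M-V/def2-TZVP//B3LYP-D3(BJ)/def2-SVP in the gas phase that comes to 34.8 kcal/mol. Going from electronic energy to free energy (low modes after Grimme, 1 M) at B3LYP-D3(BJ)/def2-SVP in the gas phase raises the barrier, counted from the separated molecules, by 12.7 kcal/mol.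

Now go back to bare electronic energy, leave the geometries alone, and change only the method. What does each one give? With the saddle point and the minima on both sides kept as optimised at B3LYP-D3(BJ)/def2-SVP, the barrier in electronic energy above the separated molecules in the gas phase comes to 15.4 kcal/mol at B3LYP-D3(BJ)/def2-SVP, 13.6 kcal/mol at PBE0-D3(BJ)/def2-SVP, 20.7 kcal/mol at ωB97X-D/def2-SVP and 22.1 kcal/mol at ωB97M-V/def2-TZVP. How does each shift look, measured from the method that made the geometries? In electronic energy in the gas phase, the change from B3LYP-D3(BJ)/def2-SVP to PBE0-D3(BJ)/def2-SVP//B3LYP-D3(BJ)/def2-SVP lowers the barrier, counted from the separated molecules, by 1.8 kcal/mol. In electronic energy in the gas phase, the change from B3LYP-D3(BJ)/def2-SVP to ωB97X-D/def2-SVP//B3LYP-D3(BJ)/def2-SVP raises the barrier, counted from the separated molecules, by 5.2 kcal/mol.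

Where does the step lead? The path shows a reaction energy of -22.9 kcal/mol in electronic energy between the minima at the two ends of the path at B3LYP-D3(BJ)/def2-SVP in the gas phase. It also shows a reaction energy of -26.6 kcal/mol in electronic energy between the minima at the two ends of the path at ωB97M-V/def2-TZVP//B3LYP-D3(BJ)/def2-SVP in the gas phase.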